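Let us begin with what the forecaster could see, and what not. It had the two structures, `C[C:8](=O)[C:2](N)(O)[C:5](N)=[O:4]` and `C[C:8](=O)[O:4]/[C:5](N)=[C:2](\N)O`, the list of bonds that change, and the level and medium of the calculation. It had no energy, no length and no frequency from the calculation.

What do you read off the drawings yourself? The acetyl carbon C8 is bonded to C2, a carbon that also carries an amino group, a hydroxyl group and the amide carbon C5. In the product the acetyl group sits on the former amide oxygen O4. The bond C8-O4 forms. The bond C8-C2 breaks. C5-C2 rises to a double bond, and C5-O4 drops to a single bond. Count the atoms that take part: C8, C2, C5 and O4. They close a ring of four atoms at the transition state.

How did the forecaster get from there to a barrier? The forecaster pictured O4 attacking the acetyl carbon while C2 departs as the leaving group. It reasoned that the amino and hydroxyl groups on C2 should support the new carbon-carbon double bond. It thought that the amino group on C5 should make O4 a reasonable nucleophile. Against this help, the forecaster argued that a four-membered cyclic shift that breaks a carbon-carbon bond should be costly. The barrier was expected to lie above those of ordinary hydrogen shifts or additions and below that of a plain homolysis.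

And the look of the transition state? The forecaster reasoned that making and breaking are coupled through the same carbon, C8. It assumed that the product would lie close to the reactant in energy. From both points the forecaster concluded that the transition state should be central. For the lengths, the forecaster expected both partial bonds to be long and close to each other. It guessed that the forming carbon-oxygen contact would be the slightly shorter of the two, because such a bond was thought to be intrinsically shorter than a carbon-carbon bond.

Now to the calculation, geometry first. It starts with C8-C2 measuring 1.56 Å at the reactant end of the path. At the saddle point it gives lengths of 1.80 Å for C8-O4 and 2.24 Å for C8-C2 at the transition state. The new bond ends as C8-O4 measuring 1.36 Å at the product end of the path. The saddle point has a single imaginary frequency of 539i cm-1, and the path runs in one stage.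

How far has each bond come? A word on the measures is needed here: the bond orders are of Wiberg's kind, in the IAO basis and the charges are IAO charges, at B3LYP-D3(BJ)/def2-SVP. The calculation gives C8-O4 with a bond order of 0.42 at the transition state and C8-C2 with a bond order of 0.28. In terms of progress, C8-O4 stands at 39% of its change in bond order, and C8-C2 stands at 70% of its change in bond order. For the pair, on average the two forming and breaking bonds stand at 55% of their change in bond order. The other two ring bonds appear as C5-C2 with a bond order of 1.20 and C5-O4 with a bond order of 1.17.

How high is the climb? You need the convention before the number: energies are given in electronic energy at ωB97M-V/def2-TZVP//B3LYP-D3(BJ)/def2-SVP in the gas phase, unless something else is named, and a barrier is counted from the minimum at the reactant end of the path. The calculation gives a barrier of 60.8 kcal/mol in electronic energy above the minimum at the reactant end of the path at ωB97M-V/def2-TZVP//B3LYP-D3(BJ)/def2-SVP in the gas phase. For the whole step it gives a reaction energy of 17.3 kcal/mol in electronic energy between the minima at the two ends of the path at ωB97M-V/def2-TZVP//B3LYP-D3(BJ)/def2-SVP in the gas phase. At this level the product lies higher in energy, relative to the reactant, than the forecaster assumed.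

That leaves the verdicts, item by item. On the barrier: the blind forecast of 38.0 kcal/mol for the barrier in electronic energy above the minimum at the reactant end of the path at ωB97M-V/def2-TZVP//B3LYP-D3(BJ)/def2-SVP in the gas phase came out 22.8 kcal/mol too low. On the place of the transition state along the path: the blind forecast that the transition state would be central holds: the transition state is central. On the forming bond: the blind forecast of 1.95 Å for C8-O4 at the transition state came out 0.15 Å too long, which counts as a hit. On the breaking bond: the forecast of 2.05 Å for C8-C2 came out 0.19 Å too short.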